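Which bonds does the step `CC[N+:1](=[CH2:3])[O-:7].C/[CH:5]=[N:6]/C>>CC[N:1]1[CH2:3][C@@H:5](C)[N:6](C)[O:7]1` make and break, and what does the calculation give for it? As drawn, from left to right, this step is a 1,3-dipolar cycloaddition of a nitrone to an imine. This way round is one of two ways in which these two partners could add; calculation alone does not settle which way such partners take in an experiment. Two bonds form: C3-C5 and O7-N6. C3-N1 drops to a single bond, and C5-N6 drops to a single bond. On the left stands the nitrone, in which N1 carries the ethyl group, the methylene carbon C3 and the oxygen O7, with the formal positive charge on N1 and the formal negative charge on O7. Its partner is the imine, whose C5 carries a methyl group and one hydrogen and whose N6 carries a methyl group, the two methyl groups drawn trans across the double bond. On the right stands one neutral molecule with a ring of five atoms, N1, C3, C5, N6 and O7, in which O7 lies between N1 and N6. C5 is a stereocentre there, drawn with one defined configuration. All energies are electronic energies in the gas phase; by reaction energy is meant the difference between the separate, relaxed molecules of the two sides; both levels are run on one set of geometries, from B3LYP-D3(BJ)/def2-SVP. This step's reaction energy reads 3.0 kcal/mol at B3LYP-D3(BJ)/def2-SVP and 9.7 kcal/mol at B3LYP-D3(BJ)/def2-TZVP, a shift of +6.7 kcal/mol. In this class, with 73 steps counted, the shift has a median of +7.7 kcal/mol, eight of ten from +6.9 kcal/mol to +9.6 kcal/mol; this step, not one of those counted, lies under that span. On a further step of the class, the reaction energy at B3LYP-D3(BJ)/def2-TZVP is estimated as the one at B3LYP-D3(BJ)/def2-SVP plus 7.7 kcal/mol; 1.9 kcal/mol is the margin, that span's farthest reach from its median; the margin is on the shift between the two levels alone, not on how accurate either level is. Worked on this step, 3.0 kcal/mol plus 7.7 kcal/mol makes 10.7 kcal/mol; the calculation at B3LYP-D3(BJ)/def2-TZVP has 9.7 kcal/mol; the difference, 1.0 kcal/mol, is inside the margin; since the margin is the span's longer side, a step beyond the end nearer the median can still lie inside it.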